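`CC(C)(C)/[CH:5]=[CH:6]/[CH2:4][SiH3:9]>>CC(C)(C)[C@H:5]([CH:6]=[CH2:4])[SiH3:9]`

`FC(F)(F)c1ccc(/[CH:5]=[CH:6]/[CH2:4][SiH3:9])cc1>>FC(F)(F)c1ccc([C@@H:5]([CH:6]=[CH2:4])[SiH3:9])cc1`

The two reactions shown share their class: either one, taken from left to right as drawn, is a 1,3-silyl shift of an allylsilane.

The tert-butyl member and the 4-(trifluoromethyl)phenyl member share the same three-carbon chain, C4, C6 and C5, and the same silyl group, with Si9 as its silicon. On the left-hand side of each reaction stands the allylsilane: C4 is a methylene carbon bonded to Si9 and C6, and C6 is double-bonded to C5. On the right-hand side stands its isomer, in which C5 is a stereocentre carrying Si9, one hydrogen, C6 and the varied group, and C4 is a methylene end double-bonded to C6. The right-hand side has a new bond, Si9-C5, and Si9-C4 is lost. C4-C6 rises to a double bond, and C6-C5 drops to a single bond. The one group that is changed is the group on C5, and it sits on that same atom on both sides, directly on an atom whose bonds change. In the tert-butyl member, C5 carries the quaternary carbon of the tert-butyl group. In the 4-(trifluoromethyl)phenyl member, C5 carries a ring carbon of the benzene ring, and the trifluoromethyl group stands para to that ring carbon.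

Neither the level nor the medium changes: each number is a reaction energy at B3LYP-D3(BJ)/def2-SVP in the gas phase; one definition serves both members: right-hand side less left-hand side, taken between the reactant and the product, each at its lowest located minimum; the same structures, optimised at B3LYP-D3(BJ)/def2-SVP, are used for both kinds of energy, and the harmonic frequencies come from that level; two reaction energies within 1.0 kcal/mol of each other are too close to call; otherwise the more negative one is named as the lower; a molecule's zero-point-corrected energy takes in, beside the electronic energy, the energy that its harmonic vibrations keep at absolute zero.

In electronic energy the reaction energy of the tert-butyl member is 4.2 kcal/mol and that of the 4-(trifluoromethyl)phenyl member 6.5 kcal/mol; the two differ by 2.3 kcal/mol, with the tert-butyl member the lower.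

Taken in the zero-point-corrected energy, the reaction energy is 4.3 kcal/mol in the tert-butyl member's case and 6.3 kcal/mol in the 4-(trifluoromethyl)phenyl member's: the tert-butyl member is lower in reaction energy by 2.0 kcal/mol.

The 4-(trifluoromethyl)phenyl member's reaction energy less the tert-butyl member's equals the energy of an exchange on paper, in which the 4-(trifluoromethyl)phenyl member's reaction runs forwards and the tert-butyl member's backwards.

Between electronic energy and the zero-point-corrected energy the shifts in reaction energy are +0.1 kcal/mol for the tert-butyl member, -0.2 kcal/mol for the 4-(trifluoromethyl)phenyl member; the difference between the two changes by 0.3 kcal/mol, from +2.3 kcal/mol to +2.0 kcal/mol.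

For 253 counted pairs from 195 reactions of the class, a pair's difference changes by a median of 0.2 kcal/mol, against 0.2 kcal/mol for a reaction energy alone, both as sizes; in eight pairs out of ten the change is 0.3 kcal/mol or less; 141 pairs can be ranked in electronic energy, and in the zero-point-corrected energy the ranking is unchanged in 127, reversed in none and lost, as too close, in 14; this pair is one of the pairs counted for the class.

Looking ahead to the next pair of this class, the difference in electronic energy serves as the estimate in the zero-point-corrected energy, to within 0.3 kcal/mol eight times out of ten; the ranking is kept in 127 of 141 ranked pairs; single reaction energies are shifted no more than differences in this class: 0.2 kcal/mol against 0.2 kcal/mol in the median; agreement between the two settings is counted; the accuracy of the harmonic treatment is a separate matter.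

The rule, applied to this pair, misses by 0.3 kcal/mol, within the 0.3 kcal/mol allowed; and the tert-butyl member keeps the lower reaction energy from electronic energy to the zero-point-corrected energy.

How often such an estimate holds was counted on some computed cases of the class; for further cases it may hold less often.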